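`COC(=O)C[C:1]#[N+:8][S-:3].N#CC[N:9]=[CH2:6]`

I start with what sits on the reacting atoms. C1 carries a methylene group, and that methylene leads on to a methyl ester. C1 is also joined to N8, which bears the formal positive charge. S3, bonded to N8, bears the formal negative charge. In the second molecule, N9 carries a methylene with a cyano group on it, and C6 is a methylene end, doubly bonded to N9. Here is the step: `COC(=O)C[C:1]#[N+:8][S-:3].N#CC[N:9]=[CH2:6]>>COC(=O)C[C:1]1=[N:8][S:3][N:9](CC#N)[CH2:6]1`.

Now I read the bonds. C1-C6 forms. S3-N9 forms. C6-N9 drops to a single bond. C1-N8 is drawn triple on the left and double on the right. The drawn product holds a ring of five atoms: C1, N8, S3, N9 and C6. The ester group and the cyano group stay outside that ring.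

The step drawn here, read from left to right, is a 1,3-dipolar cycloaddition of a nitrile sulfide to an imine.

This way round is one of two ways in which these two partners could add; calculation alone does not settle which way such partners take in an experiment.

I still have three open questions. How high is the saddle point between these two molecules and the ring? How far does that height differ from one level to another? How much energy lies between the two sides?

Before any number, I fix the terms: unless the sentence names something else, read every energy as electronic energy at B3LYP-D3(BJ)/def2-SVP in the gas phase and every barrier as measured from the separated molecules. The saddle point and the minima on both sides were optimised at B3LYP-D3(BJ)/def2-SVP. Every other level here is a single point on those geometries.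

I take the shift for M06-2X/6-311+G(d,p) next. From B3LYP-D3(BJ)/def2-SVP to M06-2X/6-311+G(d,p)//B3LYP-D3(BJ)/def2-SVP the barrier, counted from the separated molecules, rises by 6.9 kcal/mol; both barriers are in electronic energy in the gas phase.

Now I write down the barriers themselves, level by level. With the saddle point and the minima on both sides kept as optimised at B3LYP-D3(BJ)/def2-SVP, the barrier in electronic energy above the separated molecules in the gas phase comes to 3.2 kcal/mol at B3LYP-D3(BJ)/def2-SVP, 4.2 kcal/mol at B3LYP-D3(BJ)/6-31G(d) and 10.1 kcal/mol at M06-2X/6-311+G(d,p).

That leaves the two ends of the path, with the product `COC(=O)CC1=NSN(CC#N)C1` on the right-hand side. For this step I write down a -36.3 kcal/mol reaction energy at B3LYP-D3(BJ)/def2-SVP in the gas phase, in electronic energy, between the separate, relaxed molecules of the two sides. Beside it I place a -35.7 kcal/mol reaction energy at B3LYP-D3(BJ)/6-31G(d)//B3LYP-D3(BJ)/def2-SVP in the gas phase, in electronic energy, between the separate, relaxed molecules of the two sides. The third value is a -37.9 kcal/mol reaction energy at M06-2X/6-311+G(d,p)//B3LYP-D3(BJ)/def2-SVP in the gas phase, in electronic energy, between the separate, relaxed molecules of the two sides.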